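Let us put the step on the board: `CS(=O)(=O)[N:7]=[N+:5]=[N-:4].C/[CH:8]=[CH:9]\CC#N>>CS(=O)(=O)[N:7]1[N:5]=[N:4][C@H:9](CC#N)[C@@H:8]1C`. N7 carries the methylsulfonyl group, and N5 stands between it and the terminal N4. On the other partner, C8 carries a methyl group and C9 carries a cyanomethyl group, a methylene with the cyano group on its end. C8 and C9 are joined by the double bond.

As drawn, from left to right, this step is a 1,3-dipolar cycloaddition of an azide to an alkene.

Reading across the arrow, N7-C8 forms and N4-C9 forms, while N7-N5 drops to a single bond and C8-C9 drops to a single bond. At the saddle point the reacting atoms N7, N5, N4, C9 and C8 form a ring of five atoms. That saddle point and the minima on both sides are optimised at B3LYP-D3(BJ)/def2-SVP, and every other level here is a single point on those geometries. How high is the barrier at the geometry's own level? What do the other levels give on the very same structures? And how large is the shift for each of them?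

The setting, unless another is named: electronic energy, B3LYP-D3(BJ)/def2-SVP, the gas phase, with a barrier measured from the separated molecules. For this saddle point, the calculation gives a barrier of 9.3 kcal/mol at B3LYP-D3(BJ)/def2-SVP in the gas phase, in electronic energy, above the separated molecules. We take the other levels by their names, one functional after another. Leaving the dispersion term out, we read on those geometries a barrier of 20.1 kcal/mol at B3LYP/def2-SVP//B3LYP-D3(BJ)/def2-SVP in the gas phase, in electronic energy, above the separated molecules. With the other functional and its own basis set, we read a barrier of 19.8 kcal/mol at M06-2X/def2-TZVP//B3LYP-D3(BJ)/def2-SVP in the gas phase, in electronic energy, above the separated molecules.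

Now the two ends of the path, reactants and product. The geometry's own level has a reaction energy of -30.2 kcal/mol at B3LYP-D3(BJ)/def2-SVP in the gas phase, in electronic energy, between the separate, relaxed molecules of the two sides. Leaving the dispersion term out, we have on those geometries a reaction energy of -21.0 kcal/mol at B3LYP/def2-SVP//B3LYP-D3(BJ)/def2-SVP in the gas phase, in electronic energy, between the separate, relaxed molecules of the two sides. The remaining level, on the same geometries, yields a reaction energy of -28.7 kcal/mol at M06-2X/def2-TZVP//B3LYP-D3(BJ)/def2-SVP in the gas phase, in electronic energy, between the separate, relaxed molecules of the two sides.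

Back to the barrier, then, and to the shifts against the geometry's own level, in the same order. The dispersion term comes up for its own line. At B3LYP-D3(BJ)/def2-SVP, in electronic energy, the D3(BJ) dispersion term lowers the barrier, counted from the separated molecules, by 10.8 kcal/mol. Then comes the remaining level. With B3LYP-D3(BJ)/def2-SVP as the reference, M06-2X/def2-TZVP//B3LYP-D3(BJ)/def2-SVP gives a barrier, counted from the separated molecules, that is 10.5 kcal/mol higher, in electronic energy in the gas phase.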